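`Fc1cccc([C:1]2=[CH:6][CH2:7][CH2:8]2)c1`

Which of the bonds C1-C6, C6-C7, C7-C8 and C1-C8 have to be made and which have to be broken in `Fc1cccc([C:1]2=[CH:6][CH2:7][CH2:8]2)c1>>Fc1cccc([C:1]([CH:6]=[CH2:7])=[CH2:8])c1`? The step drawn here, read from left to right, is an electrocyclic ring opening of a cyclobutene.

What is the reactant? It is a cyclobutene, and its four-membered ring runs through C1, C6, C7 and C8 and back to C1. The double bond of the ring is C1-C6, and the other three ring bonds are single.

What sits at these four carbons? C1 carries the aryl substituent, a benzene ring with a fluorine in the meta position to the carbon joined to C1. C6 carries one hydrogen. C7 and C8 are methylene carbons with two hydrogens each.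

Which bonds are lost? C7-C8 breaks, and the ring opens between the two methylene carbons. C1-C6 drops to a single bond. Every other bond that changes joins two carbons that are already neighbours in the reactant.

What is new in the product? The four carbons now form an open chain, C8, C1, C6, C7. C6-C7 rises to a double bond, and C1-C8 rises to a double bond. The product is a diene: C7 and C8 are methylene ends, C6 bears its hydrogen, and C1 bears the fluorophenyl group. The aryl ring and its fluorine stand as in the reactant.

Gas phase, electronic energies, barriers from the reactant at its lowest located minimum; the geometries come from B3LYP-D3(BJ)/def2-SVP. This step's barrier is 36.3 kcal/mol at B3LYP/def2-SVP and 35.5 kcal/mol at B3LYP-D3(BJ)/def2-SVP: it moves by -0.8 kcal/mol. The 208 steps of its class computed alike show -0.7 kcal/mol in the median for that change, eight of ten between -1.0 kcal/mol and +0.1 kcal/mol: this step lies inside that span. In eight of ten or more of these steps the class's median, added to the barrier at B3LYP/def2-SVP, gave the barrier at B3LYP-D3(BJ)/def2-SVP to within 0.8 kcal/mol: on a next step of the class computed alike allow for that much. On this step itself 36.3 kcal/mol with the median added gives 35.6 kcal/mol, 0.1 kcal/mol from the 35.5 kcal/mol at B3LYP-D3(BJ)/def2-SVP: within that allowance.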